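`C[C:5]1=[C:4](Cl)[C:7](=O)[C:3](=[O:1])[N:2]1C`

How far along its path does the saddle point of this step lie, and where does that place the step among others of its class?

A methyl group sits on N2 and a second methyl group sits on C5 in the reactant `C[C:5]1=[C:4](Cl)[C:7](=O)[C:3](=[O:1])[N:2]1C`. C4, the neighbour of C5, bears a chlorine atom. C7, the neighbour of C4, carries a carbonyl oxygen, and C3 carries the carbonyl oxygen O1. The two carbonyl carbons C3 and C7 are bonded to each other, and C3 is also bonded to N2. The ring runs from N2 through C3, C7, C4 and C5 back to N2, five atoms in all, and none of these atoms bears a hydrogen. Its one carbon-carbon double bond as drawn lies between C4 and C5.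

The whole step as drawn is `C[C:5]1=[C:4](Cl)[C:7](=O)[C:3](=[O:1])[N:2]1C>>C/[C:5]([C:4](Cl)=[C:7]=O)=[N:2]\C.[C-:3]#[O+:1]`.

The step drawn here, read from left to right, is a loss of carbon monoxide from a pyrrole-2,3-dione to an imidoylketene.

Setting the two sides against each other, one molecule on the left gives two on the right. C3 and O1 leave as the diatomic product `[C-:3]#[O+:1]`, and all the other heavy atoms stay in `C/[C:5]([C:4](Cl)=[C:7]=O)=[N:2]\C`. Two bonds break: N2-C3 and C3-C7. These are the two ring bonds that C3 holds, so C3 ends up with O1 as its one partner and the ring is open. No new bond joins atoms that were apart in the reactant. Every other change is a change of order between atoms already bonded. N2-C5 rises to a double bond. C7-C4 rises to a double bond. C4-C5 drops to a single bond. C3-O1 is drawn as a double bond in the reactant and as a triple bond in the diatomic product, with a formal negative charge on C3 and a formal positive charge on O1.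

The groups named at the outset stay where they were. N2 and C5 each keep their methyl group, and C4 keeps its chlorine atom. In the open-chain product, C5 is bonded to N2, to C4 and to its methyl group, while C4 stands between C5 and C7. C7 is doubly bonded to both C4 and its oxygen.

A bond's progress is the share made of its change in Wiberg bond order from end to end of the path; the energies, electronic, in the gas phase, at B3LYP-D3(BJ)/def2-SVP, count from the minimum at the reactant end of the path. 51.1 kcal/mol is the barrier, +43.5 kcal/mol the reaction energy. The saddle point has N2-C3 at 2.16 Å (bond order 0.27) and C3-C7 at 2.40 Å (bond order 0.17). At the saddle point the two breaking bonds have come 79% of their way on the mean; its class, 49 steps computed alike, has a median of 75%, with eight of ten from 71% to 78%: this step lies at the upper edge of that span. Up to a reaction energy of +39.7 kcal/mol, their median, these steps make up the less uphill half, with saddle points at a median of 73%; the other half at 75%: in this class the bonds have come less far at the saddle points of the less uphill steps; this step is of the more uphill half. Three classes, computed alike and ordered by their median reaction energies, each with that median and, behind it, the median of how far the bonds have come at its saddle points: an epoxidation of an alkene by a peracid (the Prilezhaev reaction), 120 steps: -52.6 kcal/mol, 28%; a [3,3]-sigmatropic rearrangement of an allylic cyanate or thiocyanate to an isocyanate or isothiocyanate, 162 steps: -29.8 kcal/mol, 38%; this step's class, 49 steps: +39.7 kcal/mol, 75%. For steps of this kind the more reliable ωB97M-V/def2-TZVP puts the reaction energy about 9 kcal/mol lower than B3LYP-D3(BJ)/def2-SVP does, which would make it about +34 kcal/mol for this step. At ωB97M-V/def2-TZVP the median reaction energy for this step's class would be about +31 kcal/mol in place of +39.7 kcal/mol.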